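Look at what sits on the reacting carbons in `Cl[C:6]1=[CH:5][CH:8]=[CH:4]C1.CCC(=O)/[CH:2]=[CH:1]\C>>CCC(=O)[C@H:2]1[C@H:4]2C[C@:6](Cl)([CH:5]=[CH:8]2)[C@H:1]1C`. The first partner is a five-membered ring. In it, C6 carries the chlorine, and a ring methylene joins C6 to C4, the other end of the diene. On the open-chain partner, C2 carries the propanoyl group and C1 carries a methyl group. The new bonds are C6-C1 and C4-C2, so the carbon with the chlorine ties to the carbon with the methyl group, and the carbon at the far end of the diene ties to the carbon with the propanoyl group. C1-C2 drops to a single bond, C6-C5 and C8-C4 drop to single bonds, and C5-C8 rises to a double bond. The step drawn here, read from left to right, is a Diels-Alder reaction. The transition state in the calculation is exo, with the propanoyl carbonyl group s-cis to the C1-C2 double bond and the reacting atoms in a ring of six.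

Now, when somebody quotes me the barrier of this step, what number do I get? What kind of energy stands behind it, and where is zero? Energies are given in electronic energy at ωB97M-V/def2-TZVP//B3LYP-D3(BJ)/def2-SVP in the gas phase and a barrier is counted from the separated molecules, unless something else is named. On that footing the calculation gives a barrier of 15.7 kcal/mol at ωB97M-V/def2-TZVP//B3LYP-D3(BJ)/def2-SVP in the gas phase, in electronic energy, above the separated molecules.

What happens to that figure as the vibrations come in? With zero-point energy included, the step has a barrier of 17.7 kcal/mol at ωB97M-V/def2-TZVP//B3LYP-D3(BJ)/def2-SVP in the gas phase, in electronic energy with zero-point energy, above the separated molecules. The enthalpy of activation is the heat content of the saddle point minus the heat content of the starting molecules. Here the calculation has a barrier of 16.9 kcal/mol at ωB97M-V/def2-TZVP//B3LYP-D3(BJ)/def2-SVP in the gas phase, in enthalpy, above the separated molecules. Next comes a barrier of 31.6 kcal/mol at ωB97M-V/def2-TZVP//B3LYP-D3(BJ)/def2-SVP in the gas phase, in free energy (harmonic, 1 atm), above the separated molecules. A separate treatment of the low modes brings a barrier of 32.0 kcal/mol at ωB97M-V/def2-TZVP//B3LYP-D3(BJ)/def2-SVP in the gas phase, in free energy (low modes after Grimme, 1 atm), above the separated molecules. The standard state is the last switch, and changing it leaves a barrier of 29.7 kcal/mol at ωB97M-V/def2-TZVP//B3LYP-D3(BJ)/def2-SVP in the gas phase, in free energy (harmonic, 1 M), above the separated molecules and a barrier of 30.1 kcal/mol at ωB97M-V/def2-TZVP//B3LYP-D3(BJ)/def2-SVP in the gas phase, in free energy (low modes after Grimme, 1 M), above the separated molecules.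

So far everything counts from the separated molecules. What if the count starts at the complex that the two partners form? From that minimum the calculation has a barrier of 22.2 kcal/mol at ωB97M-V/def2-TZVP//B3LYP-D3(BJ)/def2-SVP in the gas phase, in electronic energy, above the complex of the two partners. The free-energy counterpart is a barrier of 25.1 kcal/mol at ωB97M-V/def2-TZVP//B3LYP-D3(BJ)/def2-SVP in the gas phase, in free energy (low modes after Grimme, 1 M), above the complex of the two partners.

One more figure separates the two zeros. Counted from the complex of the two partners the barrier in electronic energy at B3LYP-D3(BJ)/def2-SVP in the gas phase is 9.0 kcal/mol higher than counted from the separated molecules. Keep basis-set superposition in mind: with a double-zeta basis, partners that sit close use each other's basis functions, so the complex and the saddle point both come out a few kcal/mol too low relative to the separated molecules.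

That leaves the question of where the step leads. The step shows a -17.2 kcal/mol reaction energy at B3LYP-D3(BJ)/def2-SVP in the gas phase, in electronic energy, between the minima at the two ends of the path. The step also has a -23.8 kcal/mol reaction energy at ωB97M-V/def2-TZVP//B3LYP-D3(BJ)/def2-SVP in the gas phase, in electronic energy, between the minima at the two ends of the path.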